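I begin with what the forecaster could see: the structures, the bonds marked to change, the level, the medium and the questions put to it. It could see no number from the calculation. So I start from the drawing too. The step is `COc1cccc([CH2:1][CH2:2][Se@:8](C)=[O:7])c1>>COc1cccc([CH:1]=[CH2:2])c1.C[Se:8][OH:7]`. The step drawn here, read from left to right, is a selenoxide syn elimination.

I read the atoms. C1 bears the ring and H1. C2 is joined to C1 and to Se8. Se8 bears a methyl group and O7. The ring also carries a methoxy group. H1-O7 forms. H1-C1 breaks. C2-Se8 breaks. C1-C2 rises to a double bond. Se8-O7 drops to a single bond. One product keeps the ring and the new alkene. The other holds Se8, O7 and H1.

Now the forecaster's path, step by step. The forecaster reasoned that the double bond between C1 and C2 would be conjugated with the ring. It reasoned that the ring would also take up the negative charge building at C1. The forecaster expected the methyl group on Se8 to stand little in the way. The forecaster thought the polarised selenium-oxygen unit would make O7 a good proton acceptor. The forecaster judged that C2-Se8 would be weak and cheap to stretch. From these features the forecaster inferred that the barrier would stay modest. On geometry, the forecaster expected an advanced proton transfer because H1 should be acidic and O7 should be a strong base. The forecaster expected C2-Se8 to loosen appreciably to let the alkene form. The forecaster weighed those two changes against each other and concluded that the transition state would be central.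

I turn to the calculation and begin with the energy. What follows is electronic energy at ωB97M-V/def2-TZVP on geometries from B3LYP-D3(BJ)/def2-SVP in the gas phase, with each barrier counted from the reactant at its lowest located minimum, wherever nothing else is named. The step has a barrier that comes to 26.4 kcal/mol in electronic energy above the reactant at its lowest located minimum at ωB97M-V/def2-TZVP//B3LYP-D3(BJ)/def2-SVP in the gas phase. The blind forecast of 18.0 kcal/mol for the barrier in electronic energy above the reactant at its lowest located minimum at ωB97M-V/def2-TZVP//B3LYP-D3(BJ)/def2-SVP in the gas phase was 8.4 kcal/mol too low. For the overall balance I note a reaction energy that comes to 3.2 kcal/mol in electronic energy between the separate, relaxed molecules of the two sides at ωB97M-V/def2-TZVP//B3LYP-D3(BJ)/def2-SVP in the gas phase.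

Geometry comes next. I look at the contact between H1 and O7. The optimised structure has H1-O7 at 1.29 Å at the transition state. The forecast of 1.35 Å for H1-O7 was 0.06 Å too long, which counts as a hit. The finished bond stands with H1-O7 at 0.97 Å at the product end of the path. I move to the hydrogen's old partner. Here the path starts with H1-C1 at 1.10 Å at the reactant end of the path and then reaches H1-C1 at 1.33 Å at the transition state. Then the selenium end. It starts with C2-Se8 at 2.00 Å at the reactant end of the path and arrives at C2-Se8 at 2.39 Å at the transition state. The forecast of 2.35 Å for C2-Se8 was 0.04 Å too short, which counts as a hit. The four atoms H1, C1, C2 and Se8 span an angle H1-C1-C2-Se8 of -4° at the transition state.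

Lengths are done, so I take up electrons. The charges are IAO charges and the bond orders are of Wiberg's kind, in the IAO basis, at B3LYP-D3(BJ)/def2-SVP. The saddle point carries an H1-O7 bond order of 0.40 at the transition state. Beside it stand an H1-C1 bond order of 0.47 and a C2-Se8 bond order of 0.52. The bond order of H1-C1 at the transition state, 0.47, and that of C2-Se8, 0.52, are about the same. The carbon pair shows a C1-C2 bond order of 1.29 at the transition state. I check the charges on the selenium-oxygen unit. The calculation has Se8 with a charge of 1.09 e at the reactant end of the path and Se8 with a charge of 0.76 e at the transition state. For the oxygen it has O7 with a charge of -0.89 e at the reactant end of the path and O7 with a charge of -0.71 e at the transition state.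

Now I measure progress, bond by bond. H1-O7 has covered 48% of the way to its product bond order. H1-C1 has covered 50% of the way to its product bond order. C2-Se8 has covered 38% of the way to its product bond order. The three forming and breaking bonds have made 45% of their change in bond order on average. H1-C1 and H1-O7 are about equally far along at the transition state. Along the path H1-C1 and H1-O7 change together. Along the path the bonds change in one stage. The step has a synchronicity of 0.92 at the transition state. One question remains: where does the saddle point sit on the path? The blind forecast that the transition state would be central holds: the saddle point is central.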